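Question: in the step `[H]/N=[C:2](/OC(=C)[CH:6]=[O:8])[C:1]#N>>[H]/N=[C:2]1/OC(=C)[CH:6]([C:1]#N)[O:8]1`, which bonds change between the labelled atoms, and what correction does its barrier carry? As drawn, the reactant is one uncharged open chain. C2 bears three groups: the cyano group, attached through C1; an imine nitrogen with its hydrogen, joined by a double bond; and an ether oxygen. That oxygen leads to a carbon with a methylene end, and this carbon bears C6, the formyl carbon, which has one hydrogen and a double bond to O8. This step is classed by the bonds that change in it: a carbon-carbon bond forms, a carbon-oxygen bond forms, a carbon-carbon bond breaks and a carbon-oxygen double bond becomes a single bond; the other members are steps that start from one molecule, taken from two public data sets and computed anew, that share this pattern. Of a structure only the changing bonds, and which of them have an atom in common, decide on membership; 10 non-hydrogen atoms is the largest member's size. C2 and C6 are linked through the ether oxygen and the carbon with the methylene end, and these two atoms exchange partners. C2-C1 breaks, and C6-C1 forms, a new bond that ties the cyano group to C6. C2-O8 forms, and C6-O8 drops to a single bond. At the saddle point, the reacting atoms C1, C2, O8 and C6 form a ring of four atoms. The product has a new five-membered ring of C2, the ether oxygen, the carbon with the methylene end, C6 and O8; in it, C2 bears the imine nitrogen and two ring oxygens, and C6 bears the cyano group and its hydrogen. The two barriers told here count from the minimum at the reactant end of the path; in this class one molecule passes through the saddle point; all at B3LYP-D3(BJ)/def2-SVP in the gas phase, the geometries and harmonic frequencies too. To the electronic barrier is added the change in zero-point energy, the energy that a molecule's vibrations keep even at absolute zero. For this step the calculation gives 72.3 kcal/mol in electronic energy and 69.8 kcal/mol with zero-point energy: its correction is -2.5 kcal/mol. Counted over 118 of the class's steps, the correction has a median of -2.3 kcal/mol; the middle four fifths reach from -3.8 kcal/mol to -1.5 kcal/mol; the step told here lies inside that range. On a further step of the class take 2.3 kcal/mol off the electronic barrier and keep a margin of 1.5 kcal/mol: that held in at least four of five counted steps. 72.3 kcal/mol less 2.3 kcal/mol leaves 70.0 kcal/mol; computed: 69.8 kcal/mol; the gap, 0.2 kcal/mol, lies inside the margin.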